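`C[C:5](=O)[C:4](=O)[C:7]1=[CH:6]C1`

Four atoms make up the ring in which the bonds change at the transition state: C4, C5, C6 and C7. The reaction as drawn is `C[C:5](=O)[C:4](=O)[C:7]1=[CH:6]C1>>C[C:5](=O)[CH:6]1C[C:7]1=[C:4]=O`.

I read the left side as I read any drawing. There is a three-membered ring with one double bond, between C7 and C6, and a ring methylene as its third corner. C7 carries C4, a ketone carbon, and C4 is joined to C5, a second ketone carbon that carries a methyl group. The two carbonyl carbons are directly bonded, and the pair hangs on the ring.

On the right side the three-membered ring is still there, with the same three carbons, but the double bond inside it has gone. C6 now holds the acetyl group, made up of C5, its oxygen and its methyl. C7 has a double bond out of the ring to C4, and C4 has a double bond to its oxygen: a ketene. Both sides hold the same atoms, so this is an isomerisation in which an acetyl group moves from C4 to C6.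

Now count neighbours. C6 starts with C7, the ring methylene and its hydrogen, and it ends with those three plus C5. C5 keeps its methyl and its oxygen and swaps C4 for C6. C4 keeps its oxygen and C7. C7 keeps all three of its neighbours.

That gives the list of changes. C5-C6 forms. C4-C5 breaks. C4-C7 rises to a double bond. C7-C6 drops to a single bond. The methyl group, the ring methylene and the hydrogen on C6 stand outside the ring of four.

Three things are open. How high is the pass between these two structures? Where on the path does the transition state lie? And where does each of C5-C6 and C4-C5 reach its midway mark?

Two conventions come ahead of the numbers. Energies are given in electronic energy at B3LYP-D3(BJ)/def2-SVP in the gas phase, unless something else is named, and a barrier is counted from the minimum at the reactant end of the path. By bond order is meant the Wiberg bond order in the IAO basis.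

For the shape of the whole path, the path has a single stage. Look now at the two bonds to C5, the one to C4 and the one to C6, at the top of the climb. At 50% of the stretch of the path in which the bonds change the electronic energy at B3LYP-D3(BJ)/def2-SVP in the gas phase is 58.8 kcal/mol above the minimum at the reactant end of the path, with C5-C6 at 2.06 Å (bond order 0.40), C4-C5 at 1.88 Å (0.44). As for the place of the saddle point, the transition state lies at 50% of the stretch of the path in which the bonds change, and judged by how far the bond changes have come, the transition state is central.

The step carries a barrier of 58.8 kcal/mol in electronic energy above the minimum at the reactant end of the path at B3LYP-D3(BJ)/def2-SVP in the gas phase. Beside it stands a barrier of 62.5 kcal/mol in electronic energy above the minimum at the reactant end of the path at ωB97M-V/def2-TZVP//B3LYP-D3(BJ)/def2-SVP in the gas phase.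

Now take the two bonds to C5 one at a time. For the one to C6, C5-C6 is half changed at 55% of the stretch of the path in which the bonds change. For the one to C4, C4-C5 is half changed at 49% of that stretch.

To finish the walk, look at the same pair once more, close to the end of the stretch. At 98% of the stretch of the path in which the bonds change the electronic energy at B3LYP-D3(BJ)/def2-SVP in the gas phase is 5.4 kcal/mol above the minimum at the reactant end of the path, with C5-C6 at 1.59 Å (bond order 0.92), C4-C5 at 2.34 Å (0.06). At 98% of that stretch the path is not yet at its end: the energy there lies 23.8 kcal/mol above the minimum at the product end of the path. The step has a reaction energy of -18.4 kcal/mol in electronic energy between the minima at the two ends of the path at B3LYP-D3(BJ)/def2-SVP in the gas phase.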